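The exam question asks for the path of the reaction below, from the reactant end to the product end, with the place of the transition state and the height of the barrier. The reaction as drawn is `CC/[CH:3]=[N+:1](/C)[CH2-:4].CO/[CH:5]=[CH:6]/C>>CC[C@@H:3]1[N:1](C)[CH2:4][C@@H:6](C)[C@@H:5]1OC`.

Begin with the groups on the reacting atoms. In the ylide `[CH2-:4]/[N+:1](C)=[CH:3]\CC`, C3 carries an ethyl group and one hydrogen and is joined to N1 by a double bond. N1 carries a methyl group and the formal positive charge. C4 is the methylene end on N1 and carries the formal negative charge. In the alkene `C/[CH:6]=[CH:5]/OC`, C5 carries a methoxy group and one hydrogen, C6 carries a methyl group and one hydrogen, and a double bond joins C5 to C6.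

The drawing also says which bonds change. Two bonds form, C3-C5 and C4-C6. C3-N1 drops to a single bond, and C5-C6 drops to a single bond. The product `CC[C@H:3]1[C@@H:5](OC)[C@H:6](C)[CH2:4][N:1]1C` holds a ring of five atoms, made up of N1 and the four carbons C3, C5, C6 and C4. Each group stays on its atom: the ethyl group on C3, the methoxy group on C5, and the methyl groups on N1 and C6. The formal charges of the ylide are gone from the product. The path in question is the endo one, with the methyl group on C6 as reference group.

As drawn, from left to right, this step is a 1,3-dipolar cycloaddition of an azomethine ylide to an alkene. What follows is electronic energy at B3LYP-D3(BJ)/def2-SVP in the gas phase, with each barrier counted from the complex of the two partners, wherever nothing else is named. By bond order is meant the Wiberg bond order in the IAO basis, by charge the IAO charge.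

The atoms to watch are C3 and C5 on one side of the new ring, and C4 and C6 on the other. Once 3% of the stretch of the path in which the bonds change lies behind, the electronic energy at B3LYP-D3(BJ)/def2-SVP in the gas phase has come to 2.9 kcal/mol above the complex of the two partners; C3-C5 measures 2.91 Å (bond order 0.07), C4-C6 measures 2.77 Å (0.07).

Where does the transition state lie? The transition state comes at 32% of the stretch of the path in which the bonds change.

How far have the bond changes come there? Judged by how far the bond changes have come at the transition state, 27% on average (under 40% early, over 60% late), the transition state is early; the per cent of the stretch says where it lies on the way, which is another measure.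

How high is the barrier? The calculation finds a 7.3 kcal/mol barrier at B3LYP-D3(BJ)/def2-SVP in the gas phase, in electronic energy, above the complex of the two partners. Beside it stands a 9.9 kcal/mol barrier at ωB97M-V/def2-TZVP//B3LYP-D3(BJ)/def2-SVP in the gas phase, in electronic energy, above the complex of the two partners. Along the path the bonds change in one stage.

The bonds to look at now are again C3-C5 and C4-C6, the two new bonds of the ring. Once 99% of the stretch of the path in which the bonds change lies behind, the electronic energy at B3LYP-D3(BJ)/def2-SVP in the gas phase has come to 43.3 kcal/mol below the complex of the two partners; C3-C5 measures 1.75 Å (bond order 0.88), C4-C6 measures 1.56 Å (0.97). At 99% of that stretch the path is not yet at its end: the energy there lies 16.1 kcal/mol above the minimum at the product end of the path. The step as a whole has a reaction energy of -59.4 kcal/mol at B3LYP-D3(BJ)/def2-SVP in the gas phase, in electronic energy, between the minima at the two ends of the path.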